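Two reactions to look at today: `N#[C:10][CH:11](N)[NH:3][N:12]=O>>[H]/[N:3]=[CH:11]/N.N#[C:10][N:12]=O` is the first reaction, and `C[N:1]1[C:2](N)(O)[C:7]1(C)[OH:5]>>C/[N:1]=[C:7](/C)[C:2](N)(O)[OH:5]` is the second reaction. They share no molecule. You will read each one off its drawing and then follow its barrier through five kinds of energy.

Turn to the first reaction. What goes in? One open-chain molecule, `N#[C:10][CH:11](N)[NH:3][N:12]=O`. Its centre is the carbon C11, which bears four things: a hydrogen, an amino group, the cyano group through its carbon C10, and the nitrogen N3. N3 carries a hydrogen of its own and is joined to N12, the nitrogen of a nitroso group, whose oxygen is doubly bonded to it. Which bonds change? C11-C10 breaks, and the cyano group leaves the central carbon. N3-N12 breaks, and the nitroso group leaves N3. N12-C10 forms, and with it the two departing groups are joined to each other. C11-N3 rises to a double bond. Count them: one bond forms, two bonds break, and one goes from single to double. At the transition state the reacting atoms form a ring of four atoms: C10, C11, N3 and N12. What is there at the end that was not there at the start? Two molecules. One is `[H]/[N:3]=[CH:11]/N`, in which C11 keeps its hydrogen and its amino group and N3 keeps its hydrogen. The other is `N#[C:10][N:12]=O`, a cyano group and a nitroso group bound directly through C10 and N12. How high is the climb to that saddle point? You need the conventions, and then the numbers.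

Each barrier is counted from the minimum at the reactant end of the path; all stand at ωB97M-V/def2-TZVP on geometries from B3LYP-D3(BJ)/def2-SVP in the gas phase. Zero-point and thermal terms come from the frequencies at B3LYP-D3(BJ)/def2-SVP, at 298.15 K. The first reaction's barrier in kcal/mol: electronic energy 50.8; with zero-point energy 48.3; enthalpy 48.7; free energy (harmonic, 1 atm) 47.7; free energy (low modes after Grimme, 1 M) 47.9.

Now the second reaction. What goes in? Again one molecule, `C[N:1]1[C:2](N)(O)[C:7]1(C)[OH:5]`. It is a ring of three atoms, one nitrogen and two carbons. The ring nitrogen N1 bears a methyl group. The ring carbon C2 bears an amino group and a hydroxyl group. The ring carbon C7 bears a methyl group and the hydroxyl group whose oxygen is O5. Which bonds change? C7-O5 breaks and C2-O5 forms: the hydroxyl group, its hydrogen included, moves from one ring carbon to the neighbouring one. C2-N1 breaks, and that opens the ring. C7-N1 rises to a double bond. The carbon-carbon bond of the old ring stays in place. The count is again one bond that forms, two that break, and one that goes from single to double. At the transition state the reacting atoms form a ring of four atoms: N1, C2, O5 and C7. What comes out? One open chain, `C/[N:1]=[C:7](/C)[C:2](N)(O)[OH:5]`. In it C7 is doubly bonded to N1 and still holds its methyl group, and C2 now holds the amino group and two hydroxyl groups. How high is this saddle point?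

The second reaction's barrier in kcal/mol: electronic energy 49.0; with zero-point energy 46.3; enthalpy 46.3; free energy (harmonic, 1 atm) 46.5; free energy (low modes after Grimme, 1 M) 46.5.

Now set the two side by side: the first reaction's one reactant molecule ends as two molecules, the second reaction's stays one; in neither is a hydrogen among the atoms whose bonds form or break. Where are the drawings alike? In each, a group moves across a ring of four reacting atoms, and a carbon-nitrogen single bond becomes a carbon-nitrogen double bond. Where are they unlike? In many places. The group that moves is a cyano group, bound through carbon, in one case and a hydroxyl group, bound through oxygen, in the other. The bonds that break are a carbon-carbon bond and a nitrogen-nitrogen bond in one case, a carbon-nitrogen bond and a carbon-oxygen bond in the other. One starting molecule is an open chain, the other a small ring. What does each correction do to the two barriers? Take them in turn.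

In the calculation, zero-point energy shifts the first reaction's barrier by -2.5 kcal/mol and the second's by -2.7 kcal/mol: the two steps are about the same. For the step that comes next, from enthalpy to free energy (harmonic, 1 atm) the second reaction's barrier shifts by +0.2 kcal/mol and the first reaction's by -1.0 kcal/mol; 1.2 kcal/mol lies between the two steps, and the higher one is the second reaction's. How do these zero-point steps sit among many other computed reactions? For the molecule that splits, -2.5 kcal/mol is the first reaction's zero-point step; the 1,588 computed reactions in which one molecule ends as more have a median of -4.2 kcal/mol, with the first tenth at -6.1 kcal/mol and the last at -2.3 kcal/mol: it lies between the two tenths. Among the 5,363 computed reactions in which one molecule stays one the zero-point step has a median of -2.2 kcal/mol and its first and last tenth at -3.9 kcal/mol and -0.9 kcal/mol: the second reaction's, -2.7 kcal/mol, lies between these two tenths. What about the change of standard state? Moving the standard state from 1 atm to 1 M leaves both free-energy barriers as they are: in each reaction one species goes in and one saddle point comes out. Counted as the first reaction's barrier less the second's, the gap is +1.8 kcal/mol in electronic energy and +1.4 kcal/mol in free energy (low modes after Grimme, 1 M): it has moved by less than 1.0 kcal/mol. And over many pairs of this kind? In 66 of 100 pairs of this kind the zero-point step is the lower for the reaction whose molecule ends as more; in this pair the two steps are about the same.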